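`c12cc(c(OC)cc1nc(N1C[CH2:5][N:4]([CH2:2]C1)[C:6](=[O:1])[C@H:3]1NCc3ccccc3C1)nc2N)OC`

The rings come in a chain. At one end sits a quinazoline, a benzene fused to a pyrimidine, with methoxy groups on the benzene part and an amino group on the pyrimidine part. The carbon between its ring nitrogens carries a piperazine through one piperazine nitrogen. The other piperazine nitrogen, N4, is acylated, and the carbonyl carbon C6 leads to C3, a stereocentre of a tetrahydroisoquinoline, whose saturated ring holds a secondary amine beside C3 and is fused to another benzene.

`c12cc(c(OC)cc1nc(N1C[CH2:5][N:4]([CH2:2]C1)[C:6](=[O:1])[C@H:3]1NCc3ccccc3C1)nc2N)OC`

The moving part is C6-N4, the bond between the carbonyl and the piperazine. The step is a rotation around the bond from carbon to nitrogen in a tertiary amide. N4 also carries the ring methylenes C2 and C5, and O1 sits on C6, which makes those the atoms to follow as the bond turns. Geometries and energies were produced by the neural network potential OrbMol v2.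

The forecaster got the kind of step, the drawing and a short note on the start, and no number. It took C6-N4 for a partial double bond and reasoned that turning it broke the donation of the nitrogen lone pair into the carbonyl, a loss that set the barrier. With nothing around the molecule in the gas phase to stabilise the polar ground state, it placed the barrier on the modest side for a dialkyl amide. It then trimmed that a little: branched C3 crowded the piperazine methylenes in the planar ground state and twisting partly relieved this, while the neighbouring amine nitrogen withdrew electrons mildly, though that made the carbonyl a slightly better acceptor and offset part of the effect, and the far ring nitrogen, tied up with the electron-poor heteroaromatic ring, hardly counted. C5 and C2 being equivalent ring methylenes, it saw the rotamers differing only through the stereocentre and the orientation of the large aryl group, and it put the end almost level with the start, a touch higher as the start was the reference minimum. At the saddle it pictured the lone pair orthogonal to the carbonyl, the nitrogen pyramidalising and the axis stretching almost to a single bond between an acyl carbon and an amine nitrogen.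

Now the calculation. The scale is gas-phase electronic energy, from the starting form. The path climbs to a saddle point 12.7 kcal/mol above the start. The barrier comes from a single starting conformer. The guess for the barrier, 15.5 kcal/mol, proved 2.8 kcal/mol too high. Past the top the path carries on to the other rotamer. The end lies 3.5 kcal/mol below the start, leaving a return barrier of 16.2 kcal/mol. The forecast of 0.3 kcal/mol for end minus start turned out 3.8 kcal/mol too high. Just one of the two ways over the top was followed. Next comes the geometry, worth tracing in order. At the outset C5 stands on the side of O1, and at the finish C2 does. The torsion O1-C6-N4-C2 goes from about 170° at the outset to 68° at the top and to about 10° at the finish. The torsion O1-C6-N4-C5 runs from about -10° at the outset to -60° at the top and to about 160° at the finish. At the top C5 and C2 straddle the carbonyl plane and lean toward O1. At the top C6-N4 comes to 1.43 Å; it is 1.36 Å at the outset and 1.37 Å at the finish. On the axis at the transition state the forecaster offered 1.44 Å, which is 0.01 Å too long. The total of the bond angles around N4 reads about 340° at the top, against 360° at the outset and 354° at the finish. The carbonyl and its carbon neighbour are worth a glance too. C6-O1 is 1.22 Å at the outset, 1.20 Å at the top and 1.22 Å at the finish. C6-C3 runs from 1.52 Å through 1.51 Å at the top to 1.52 Å. One last note for revision. OrbMol v2 was built to copy ωB97M-V/def2-TZVPD.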